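Start with what you can read off the drawing. The furan is `CC[c:6]1o[cH:4][cH:1][cH:8]1`, the aldehyde is `Clc1ccccc1[CH:3]=[O:2]`, and the ethyl group sits on C6. Is C6 a spectator? It is a reacting atom, bonded to the furan oxygen, and it must bond to O2 of the carbonyl. The carbon on the other side of the furan oxygen, C4, has to bond to C3, the carbonyl carbon that carries the chlorophenyl ring. The whole step as drawn is `CC[c:6]1o[cH:4][cH:1][cH:8]1.Clc1ccccc1[CH:3]=[O:2]>>CC[C@@:6]12O[C@@H:4]([CH:1]=[CH:8]1)[C@@H:3](c1ccccc1Cl)[O:2]2`. Follow it through: C4-C3 and C6-O2 form, C3-O2 drops to a single bond, C4-C1 and C8-C6 drop to single bonds, and C1-C8 rises to a double bond. Now make the one change: bromine takes the place of ethyl on C6, giving `Br[c:6]1o[cH:4][cH:1][cH:8]1` as the furan, and the aldehyde stays as it is. The group you changed stands on an atom that gains a bond.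

What would you expect from the structures alone? The forecaster reasoned that the barrier would depend on how well the furan can donate into the carbonyl. It expected positive charge to build at C6, the carbon still waiting to close onto O2. It thought the ethyl group should raise the furan's donor orbital and stabilize that charge. It argued that bromine would pull electrons away by induction, with only weak help from its lone pairs. The forecaster concluded that the ethyl member would have the lower barrier, and it guessed the size of the gap.

Here the level is ωB97M-V/def2-TZVP//B3LYP-D3(BJ)/def2-SVP in the gas phase, energies are told in electronic energy and a barrier is measured from the separated molecules, save where something else is named. The blind forecast that the ethyl member would have the lower barrier holds: the barrier in electronic energy above the separated molecules at ωB97M-V/def2-TZVP//B3LYP-D3(BJ)/def2-SVP in the gas phase for the ethyl member, 18.9 kcal/mol, is lower than that for the bromo member, 22.0 kcal/mol. As to the size of the gap, the blind forecast of 3.0 kcal/mol for the gap by which the ethyl member would lie below the other, both barriers taken in electronic energy above the separated molecules at ωB97M-V/def2-TZVP//B3LYP-D3(BJ)/def2-SVP in the gas phase, came out 0.1 kcal/mol too small, which counts as a hit. With bromine in place of ethyl on C6, the barrier in electronic energy above the separated molecules at ωB97M-V/def2-TZVP//B3LYP-D3(BJ)/def2-SVP in the gas phase of the bromo member lies 3.1 kcal/mol above that of the ethyl member.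

Now go to the two transition states. In each member the reacting atoms form a ring of six atoms, and the shape is endo. For how far each bond has come, bond orders are Wiberg bond orders in the IAO basis, at B3LYP-D3(BJ)/def2-SVP. Which bond do you ask about first? Take C6-O2, the bond on the carbon that carries the change, and then C4-C3. How far has each come in the two members? The two members are about the same in the mean share of their change in bond order that the two forming bonds have made, the share of its change in bond order that C4-C3 has made, the share of its change in bond order that C6-O2 has made and the synchronicity, all at the transition state. Which of the pair is further along in each member? At the transition state of the ethyl member, C4-C3 is further along than C6-O2, and C4-C3 is further along than C6-O2 at the transition state of the bromo member. Where does each saddle point stand on the path? The transition state is central in both members.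

Where does the step end? The reaction energy in electronic energy between the separate, relaxed molecules of the two sides at ωB97M-V/def2-TZVP//B3LYP-D3(BJ)/def2-SVP in the gas phase for the ethyl member, -1.3 kcal/mol, and that for the bromo member, -0.4 kcal/mol, are about the same. Set another pair of barriers beside those: the barrier in electronic energy above the separated molecules at B3LYP-D3(BJ)/def2-SVP in the gas phase for the ethyl member, 18.5 kcal/mol, is lower than that for the bromo member, 21.6 kcal/mol.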